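`COC(=O)[C:4]1=[C:10](C(F)(F)F)[N:7](C)[C:8](=[O:1])[C:9]1=O>>COC(=O)[C:4](/[C:10](C(F)(F)F)=[N:7]/C)=[C:9]=O.[C-:8]#[O+:1]`

`COC(=O)[C:4]1=[C:10](c2ccc(C#N)cc2)[N:7](C)[C:8](=[O:1])[C:9]1=[O:2]>>COC(=O)[C:4](/[C:10](c1ccc(C#N)cc1)=[N:7]/C)=[C:9]=[O:2].[C-:8]#[O+:1]`

Taken from left to right as drawn, each of the two reactions is a loss of carbon monoxide from a pyrrole-2,3-dione to an imidoylketene.

One group separates the two structures: C10 carries a trifluoromethyl group in the trifluoromethyl member and a 4-cyanophenyl group in the 4-cyanophenyl member. The left-hand side of each reaction is a single molecule, a five-membered ring of N7, C8, C9, C4 and C10, with a carbonyl oxygen on C8 and another on C9. The right-hand side is two molecules: an open-chain imidoylketene, which holds N7, C10, C4 and C9, and carbon monoxide, made of C8 and O1 alone. Two bonds break, N7-C8 and C8-C9, and these are the two ring bonds to C8. N7-C10 rises to a double bond, which makes C10 an imine carbon. C9-C4 rises to a double bond, and C4, C9 and the oxygen on C9 make up the ketene unit. C4-C10 drops to a single bond. C8-O1, drawn double in the ring, is a triple bond in carbon monoxide, with a formal minus charge on C8 and a formal plus charge on O1. The changed group stands on C10 on both sides: on the left on a ring carbon between N7 and C4, on the right on the imine carbon of the imidoylketene. C10 is an atom whose bonds change, and N7 stands between it and C8.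

Lower means more negative or less positive, and a lower member is named only where the two differ by more than 1.0 kcal/mol; right-hand side less left-hand side, taken between the separate, relaxed molecules of the two sides: that is either member's reaction energy; the structures of reactants and products were optimised once, at B3LYP-D3(BJ)/def2-SVP, and both levels use them; the reaction energies compared are electronic ones, for the gas phase.

At M06-2X/def2-TZVP, 23.8 kcal/mol is computed as the reaction energy of the trifluoromethyl member, 28.0 kcal/mol as that of the 4-cyanophenyl member; the trifluoromethyl member's reaction energy is the lower of the two, by 4.2 kcal/mol.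

At ωB97M-V/def2-TZVP the trifluoromethyl member shows a reaction energy of 24.4 kcal/mol, the 4-cyanophenyl member one of 27.8 kcal/mol; the trifluoromethyl member's reaction energy is the lower of the two, by 3.4 kcal/mol.

Run the 4-cyanophenyl member's reaction forwards and the trifluoromethyl member's backwards, on paper: the energy of that exchange is the 4-cyanophenyl member's reaction energy less the trifluoromethyl member's.

The step from M06-2X/def2-TZVP to ωB97M-V/def2-TZVP changes the reaction energy of the trifluoromethyl member by +0.6 kcal/mol and that of the 4-cyanophenyl member by -0.2 kcal/mol; the difference was +4.2 kcal/mol and becomes +3.4 kcal/mol: a change of 0.8 kcal/mol.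

The count for this class covers 252 pairs built from 158 reactions: a pair's difference changes by a median of 0.3 kcal/mol, against 0.3 kcal/mol for a reaction energy alone, both as sizes; in eight pairs out of ten the change is 0.6 kcal/mol or less; a lower member is named at M06-2X/def2-TZVP in 190 pairs; at ωB97M-V/def2-TZVP that member stays lower in 181, gives way in none, and the call is too close in 9; this pair was itself counted for the class.

If a pair is a new one of this class, the difference at ωB97M-V/def2-TZVP can be put equal to the one at M06-2X/def2-TZVP, a rule that is off by 0.6 kcal/mol or less eight times out of ten; the lower member stays the lower in 181 of 190 pairs that can be ranked; single reaction energies are shifted no more than differences in this class: 0.3 kcal/mol against 0.3 kcal/mol in the median; the counts compare one setting with the other and give no verdict on either level.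

This pair's own difference changes by 0.8 kcal/mol between the two settings, outside the rule's 0.6 kcal/mol; at M06-2X/def2-TZVP as at ωB97M-V/def2-TZVP, the lower reaction energy belongs to the trifluoromethyl member.

How often such an estimate holds was counted on some computed cases of the class; for further cases it may hold less often.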